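I look at what is drawn before anything else. The hydroxy member is `C[C:8](=[O:4])[N:9](O)[C:7](C)(C)C`, the hydrogen member is `C[C:8](=[O:4])[NH:9][C:7](C)(C)C`. In each, N9 carries the tert-butyl carbon C7 and the acyl carbon C8. C8 carries O4 as a carbonyl oxygen and a methyl group. The one thing that varies is the third group on N9: a hydroxy group in one reactant, a hydrogen in the other. N9 is itself a reacting atom, the one that gives up C7.

Now the change itself. I write it out for the hydroxy member: `C[C:8](=[O:4])[N:9](O)[C:7](C)(C)C>>C/[C:8]([O:4][C:7](C)(C)C)=[N:9]\O`. C7-N9 breaks. C7-O4 forms. C8-N9 rises to a double bond. C8-O4 drops to a single bond. The four reacting atoms make a ring of four at the saddle point. The hydrogen member has the same list of bonds.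

What would one guess from the drawings alone? The forecaster pictured C7 as cation-like at the saddle point, with negative charge expected on the fragment made of N9, C8 and O4. The forecaster reasoned that the hydroxy group pulls electrons from N9 and should weaken C7-N9 in the reactant. It reasoned that the same group should steady the charge gathering on N9. The forecaster thought the hydroxy group would also press on the tert-butyl group in the reactant and ease its leaving. All of this should favour the hydroxy member. The forecaster expected only a moderate gap, since it thought the four-centre arrangement would be much the same in both.

I need energies now, and I fix the convention: energies are given in electronic energy at B3LYP-D3/TZVP in the gas phase, unless something else is named, and a barrier is counted from the reactant as the data set optimised it on its own. The energies are the RGD1 data set's own, at B3LYP-D3/TZVP; the set assigned each saddle point to its reaction with a trained classifier and reports no path followed from any of them at a DFT level; bond orders and charges are ours, at B3LYP-D3(BJ)/def2-SVP on the data set's geometries.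

On which member: the blind forecast that the hydroxy member would have the lower barrier holds: the barrier in electronic energy at B3LYP-D3/TZVP in the gas phase (above the reactant as the data set optimised it on its own) for the hydroxy member, 57.9 kcal/mol, is lower than that for the hydrogen member, 65.9 kcal/mol. From one member to the other, the calculation gives this much: the barrier in electronic energy at B3LYP-D3/TZVP in the gas phase (above the reactant as the data set optimised it on its own) of the hydroxy member lies 8.0 kcal/mol below that of the hydrogen member. On the size of the gap: the blind forecast of 4.0 kcal/mol for the gap by which the hydroxy member would lie below the other, both barriers taken in electronic energy at B3LYP-D3/TZVP in the gas phase (above the reactant as the data set optimised it on its own), came out 4.0 kcal/mol too small.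

Next I look at each saddle point. One word on terms: by bond order is meant the Wiberg bond order in the IAO basis, at B3LYP-D3(BJ)/def2-SVP on the data set's geometries. The varied group sits on N9. I ask about C7-N9 against C7-O4. For the hydroxy member the calculation finds that at the transition state of the hydroxy member, C7-O4 is less advanced than C7-N9. For the hydrogen member it finds that at the transition state of the hydrogen member, C7-O4 is less advanced than C7-N9. On position, the transition state is central in both members. Setting the two side by side, the calculation finds that the two members are about the same in the mean share of their change in bond order that the two forming and breaking bonds have made, the share of its change in bond order that C7-O4 has made, the share of its change in bond order that C7-N9 has made and the synchronicity, all at the transition state.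

That leaves the product side. In the hydroxy product, `C/[C:8](=[N:9]\O)[O:4][C:7](C)(C)C`, and in the hydrogen product, `[H]/[N:9]=[C:8](\C)[O:4][C:7](C)(C)C`, C7 sits on O4. On the energies of the two steps, the calculation finds that the reaction energy in electronic energy at B3LYP-D3/TZVP in the gas phase (between the molecules of the two sides, each as the data set optimised it on its own) for the hydroxy member, 9.3 kcal/mol, is lower than that for the hydrogen member, 16.8 kcal/mol.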